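Which bonds have to be made and broken in `c1ccc([S@@:6]([CH2:4][CH:7]=[CH2:8])=[O:3])cc1>>c1ccc([S:6][O:3][CH2:8][CH:7]=[CH2:4])cc1`? C8-O3 has to be made and C4-S6 has to be broken: one new sigma bond for one that is lost. As drawn, from left to right, this step is a [2,3]-sigmatropic rearrangement of an allylic sulfoxide or selenoxide (the Mislow-Evans type).

Take the reactant apart with me. What do you see at sulfur? As drawn, S6 carries three groups: a phenyl ring, the oxygen O3 through a double bond, and an allyl chain through C4. The drawing also gives S6 a defined configuration. O3 is bonded to S6 alone, so it is a terminal atom. And the chain? C4 is a methylene carbon between S6 and C7, C7 bears one hydrogen and is doubly bonded to C8, and C8 is the methylene end of the chain. So O3 and C8 are the two atoms that have to meet, and C4 is the atom that has to let go of sulfur.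

What happens to the bonds in between? Three other bonds change order. C8-C7 drops to a single bond, C7-C4 rises to a double bond, and S6-O3 drops to a single bond. At the saddle point the reacting atoms S6, C4, C7, C8 and O3 form a ring of five atoms. The phenyl ring takes no part: none of its bonds changes, and it stays on S6 throughout.

What is new in the product? S6 now bears the phenyl ring and O3, O3 links S6 to C8, and the chain ends in a new methylene group at C4.

Geometries from B3LYP-D3(BJ)/def2-SVP; on them electronic energies in the gas phase, barriers from the reactant at its lowest located minimum. The barrier of this step: 23.0 kcal/mol at M06-2X/def2-TZVP; 24.0 kcal/mol at ωB97M-V/def2-TZVP; the move, +1.0 kcal/mol. Among the 99 steps of its class computed alike the median move is +0.4 kcal/mol; between -0.2 kcal/mol and +1.0 kcal/mol lie eight of ten: this step lies at the upper edge of that span. The class's median move, +0.4 kcal/mol, is small: what counts on a next step of this class computed alike is the allowance: the barrier at M06-2X/def2-TZVP with the median added came within 0.6 kcal/mol of the barrier at ωB97M-V/def2-TZVP in eight of ten or more of these steps. For this step the sum is 23.4 kcal/mol and the barrier at ωB97M-V/def2-TZVP 24.0 kcal/mol: 0.6 kcal/mol apart, within the allowance; without the median added the miss is 1.0 kcal/mol; this step is one of the 99 steps counted.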